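`C[S@@:7](=[O:3])[C:8]1(C)CC[CH2:5]1`

Sulfur S7 bears a methyl group and oxygen O3, and its third bond runs to C8, a ring carbon that also bears a methyl group; next to C8 stands the methylene carbon C5, which bears H5. The reaction as drawn is `C[S@@:7](=[O:3])[C:8]1(C)CC[CH2:5]1>>C[S:7][OH:3].C[C:8]1=[CH:5]CC1`. The step drawn here, read from left to right, is a sulfoxide syn elimination. The ring of the reactant has four carbon atoms, and two further methylene groups complete it beyond C8 and C5. Hydrogen H5 passes from carbon to oxygen: H5-C5 breaks and H5-O3 forms. C8-S7 breaks in the same step, and C5-C8 rises to a double bond inside the ring, giving a cyclobutene in which C5 bears a single hydrogen. S7 now bears the methyl group and a single bond to O3, which carries the former H5 as a hydroxyl group. Geometries from B3LYP-D3(BJ)/def2-SVP; on them electronic energies in the gas phase, barriers from the reactant at its lowest located minimum. From M06-2X/def2-TZVP to ωB97M-V/def2-TZVP this step's barrier goes from 38.3 kcal/mol to 39.7 kcal/mol: by +1.4 kcal/mol. Computed alike, 121 steps of its class show a median move of +1.5 kcal/mol; between +1.0 kcal/mol and +1.8 kcal/mol fall eight of ten moves: this step lies inside that span. The class's median added to the barrier at M06-2X/def2-TZVP estimates the barrier at ωB97M-V/def2-TZVP for a next step computed alike, 0.5 kcal/mol being the allowance: of the steps counted, eight of ten or more bear that out. If nothing is added, this step's barrier at M06-2X/def2-TZVP is 1.4 kcal/mol off the one at ωB97M-V/def2-TZVP; the sum with the median, 39.8 kcal/mol, is 0.1 kcal/mol off, within the allowance. This step does not belong to the 121 steps counted.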